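`C=C[N:5]=[N+:3]=[N-:2].CC/[CH:6]=[CH:9]/C=O>>C=C[N:5]1[N:3]=[N:2][C@H:9](C=O)[C@H:6]1CC`

`C[N:5]=[N+:3]=[N-:2].CC/[CH:6]=[CH:9]/C=O>>CC[C@H:6]1[N:5](C)[N:3]=[N:2][C@@H:9]1C=O`

One class holds both reactions shown: taken from left to right as drawn, either one is a 1,3-dipolar cycloaddition of an azide to an alkene.

Same in both: the alkene partner, with an ethyl group on C6 and a formyl group on C9, and the azide chain N5, N3, N2. On the left-hand side of each reaction stand two separate molecules, the azide and that alkene; on the right-hand side stands one molecule, which holds a five-membered ring made of N5, N3, N2, C9 and C6. Two bonds form, N5-C6 and N2-C9, and these are the bonds the left-hand side lacks. No pair of atoms bonded on the left ends up unbonded on the right. C6-C9 drops to a single bond and N5-N3 drops to a single bond. The formal plus on N3 and the formal minus on N2 are gone from the drawing. The one group changed is the group on N5: vinyl in the vinyl member, methyl in the methyl member. On the left-hand side it is bonded to the azide end N5, and on the right-hand side to the ring nitrogen N5, so in each member and on each side it stands directly on an atom whose bonds change.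

One definition serves both members: right-hand side less left-hand side, taken between the separate, relaxed molecules of the two sides; the structures of reactants and products were optimised once, in the gas phase, and both media use them; the four reaction energies are electronic energies, computed at B3LYP-D3(BJ)/def2-SVP; lower means further towards the negative; at 1.0 kcal/mol or less apart, two reaction energies are too close to call.

The vinyl member's reaction energy in the gas phase amounts to -25.9 kcal/mol, the methyl member's to -24.9 kcal/mol, 1.0 kcal/mol from each other: no lower member is named.

In a conductor-like polarizable continuum model of acetonitrile the reaction energy of the vinyl member is -25.9 kcal/mol and that of the methyl member -24.4 kcal/mol; the vinyl member's reaction energy is the lower of the two, by 1.5 kcal/mol.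

The difference, the methyl member's reaction energy less the vinyl member's, is what a formal exchange would cost or give: the methyl member's reaction forwards together with the vinyl member's backwards.

Putting the conductor-like model of acetonitrile in place of the gas phase shifts the vinyl member's reaction energy by 0.0 kcal/mol and the methyl member's by +0.5 kcal/mol; the difference was +1.0 kcal/mol and becomes +1.5 kcal/mol: a change of 0.5 kcal/mol.

For this class the count runs over 837 pairs, which draw on 758 reactions: one reaction energy shifts by 1.0 kcal/mol and a pair's difference by 0.5 kcal/mol (median sizes); in eight pairs out of ten the difference changes by 1.3 kcal/mol at most; for the 574 pairs that can be ranked in the gas phase, the ranking in the conductor-like model of acetonitrile is the same in 505, reversed in 8 and too close to call in 61; the pairs counted for the class include this pair.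

If a pair is a new one of this class, the difference in the conductor-like model of acetonitrile can be put equal to the one in the gas phase, a rule that is off by 1.3 kcal/mol or less eight times out of ten; the ranking is kept in 505 of 574 ranked pairs; a difference changes by 0.5 kcal/mol in the median, a reaction energy on its own shifts by 1.0 kcal/mol: at least twice as much; agreement between the two settings is counted; the accuracy of the continuum model is a separate matter.

Carried over unchanged, this pair's difference would be off by 0.5 kcal/mol, within the 1.3 kcal/mol allowed; the call is too close in the gas phase; in the conductor-like model of acetonitrile the lower reaction energy belongs to the vinyl member.

How often such an estimate holds was counted on some computed cases of the class; for further cases it may hold less often.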